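How high is the barrier for this step? That is the question you brought, and we will reach it by way of the drawing, reading the structures before touching any energy.

`C[C:5](C[C@@H](c1ccccc1)c1cc2ccccc2oc1=O)=[O:2].[RuH2:3]<-1<-2(<-[NH:4](CC[P]1(C(C)C)C(C)C)CC[P]2(C(C)C)C(C)C)<-[C-]#[O+]>>C[C@H:5](C[C@@H](c1ccccc1)c1cc2ccccc2oc1=O)[O-:2].[RuH+:3]<-1<-2(<-[C-]#[O+])<-[P](C(C)C)(C(C)C)CC[NH:4]1CC[P]2(C(C)C)C(C)C`

Both geometries and energies were taken from a neural network potential named OrbMol v2. The first molecule in the drawing is the ketone. Its carbonyl is C5 bonded to O2, C5 also carries a methyl group, and its other arm ends in a stereocentre bearing a phenyl group and a coumarin ring, which is a six-membered lactone fused to a benzene ring. The second molecule is the ruthenium complex. In the starting complex Ru3 carries carbon monoxide and an amine pincer with two diisopropylphosphino arms. The phosphorus atoms and N4 all sit on Ru3, each arm closing a five-membered chelate ring. N4 carries H4, and Ru3 bears another hydride besides H3. An arrow in the drawing is a bond whose two electrons come from the ligand.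

Now look across to the end of the drawing, where C5 is a new stereocentre and the charges sit on O2 and Ru3. What happens here is a hydride transfer from ruthenium to a carbonyl carbon, which gives an ion pair. As the drawing has it, C5-H3 forms while Ru3-H3 breaks.

The drawing leaves some things open. How do the partners sit before H3 moves? How far has H3 travelled at the transition state? Does H4 on N4 join in? Does H3 lose all contact with Ru3 at the end?

Read the answers in order, from the reactant form through the transition state to the product form. At the start the two molecules form a single complex. No bond lengths are given for the start and the end, as too few were checked.

Take the moving hydrogen first. C5-H3 is 1.63 Å at the saddle, and Ru3-H3 stands at 1.79 Å at the saddle point. At the saddle point the angle Ru3-H3-C5 comes to 142°. Around it, at the transition state O2-C5 comes to 1.25 Å, and Ru3-N4 is 2.19 Å at the transition state. Now turn to the nitrogen side. O2···H4 measures 1.99 Å at the saddle, and at the transition state N4-H4 reads 1.03 Å. The angle N4-H4-O2 is 142° at the saddle point.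

Then come H4 and H3 once again. The step ends at an ion pair, in which O2 is held by H4 on N4. At the end H3 still bridges to Ru3, though the drawing shows no bond.

OrbMol v2 approximates ωB97M-V/def2-TZVPD, and a small network taught at that level on similar steps corrected the electronic energies. The electronic energies contain no zero-point energy, and a hydrogen moves in this step. The measure is gas-phase electronic energy, from the first minimum. Your barrier is a climb of 11.8 kcal/mol to the saddle point. The start is one located arrangement of the partners, in one conformer, which need not be the lowest. The second minimum sits 7.8 kcal/mol above the first, leaving a return barrier of 4.0 kcal/mol. Just this step of the cycle was calculated.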